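Note to self on the methoxyfuran case, forecast against calculation. What the forecaster could see: the two drawn structures, the list of bonds that change, and the method that was going to be used. What it could not see: any energy, any length, any bond order. The whole reaction as drawn is `CO[c:7]1o[cH:4][cH:1][cH:3]1.N#C/[CH:5]=[CH:8]/C#N>>CO[C@:7]12O[C@H:4]([CH:1]=[CH:3]1)[C@@H:8](C#N)[C@@H:5]2C#N`. To fix names, partner A is `CO[c:7]1[cH:3][cH:1][cH:4]o1`, which bears C1, C3, C4 and C7, and partner B is `N#C/[CH:5]=[CH:8]/C#N`, which bears C5 and C8. Reading the drawing only: C7 carries the methoxy group and sits next to the ring oxygen, and C4 is the other carbon next to that oxygen. C5 and C8 each carry one cyano group. C7-C5 forms and C4-C8 forms, and the reacting atoms make a ring of six at the saddle point.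

Now the forecaster's chain of thought, compressed. The forecaster reasoned that the methoxy group pushes electron density through the four-carbon unit toward C4. It expected C4 to be the more nucleophilic end. The forecaster judged C5 and C8 to be about equally electrophilic, since each bears one cyano group. C4-C8 should therefore be the shorter of the two forming bonds at the saddle point, and C7-C5 was expected to be distinctly longer. On the energy, the forecaster argued that the furan ring has to give up part of its stabilisation, and it thought that the donor and acceptor groups bring the frontier orbitals close. The forecaster assumed that bringing two molecules into one costs a large entropic penalty on top of the electronic barrier. On the position, the forecaster pictured forming bonds that are still long and a furan ring only partly deformed, and it concluded that the saddle point would lie on the reactant side.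

Over to the optimised geometry, bond by bond. At the methoxy end the saddle point has C7-C5 at 2.30 Å at the transition state. For this bond, the forecast of 2.50 Å for C7-C5 was 0.20 Å too long. At the unsubstituted end the structure shows C4-C8 at 1.98 Å. The forecast of 2.10 Å for C4-C8 was 0.12 Å too long, which counts as a hit.

Lengths alone do not say how much bonding is there, and for that I need a convention: bond orders are Wiberg bond orders in the IAO basis and charges are IAO charges, at B3LYP-D3(BJ)/def2-SVP. In these terms C7-C5 has covered 34% of the way to its product bond order at the transition state, and C4-C8 has covered 56% of the way to its product bond order. As a single figure for the pair, on average the two forming bonds stand at 45% of their change in bond order. Where that puts the saddle point along the path: the blind forecast that the transition state would be early does not hold: the transition state is central.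

A side note on the orbitals and the electron flow, for my own reference. Between the frontier levels there is a gap of 2.3 eV from the HOMO of partner A to the LUMO of partner B at B3LYP-D3(BJ)/def2-SVP. At the saddle point partner A has given up 0.34 e of charge at the transition state.

Energies come at the end, and the convention needs stating once: the level is ωB97M-V/def2-TZVP//B3LYP-D3(BJ)/def2-SVP in the gas phase and the energies are given in free energy (harmonic, 1 atm), unless something else is named; a barrier is counted from the separated molecules. The adduct is reached with a reaction energy in free energy (harmonic, 1 atm) between the separate, relaxed molecules of the two sides at ωB97M-V/def2-TZVP//B3LYP-D3(BJ)/def2-SVP in the gas phase that comes to -2.2 kcal/mol. The climb comes out as a barrier of 25.7 kcal/mol in free energy (harmonic, 1 atm) above the separated molecules at ωB97M-V/def2-TZVP//B3LYP-D3(BJ)/def2-SVP in the gas phase. Set against that number, the blind forecast of 25.0 kcal/mol for the barrier in free energy (harmonic, 1 atm) above the separated molecules at ωB97M-V/def2-TZVP//B3LYP-D3(BJ)/def2-SVP in the gas phase was 0.7 kcal/mol too low, which counts as a hit.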